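How far along its path does the saddle point of this step lie, and where does the step stand among its like? At the reactant end of the path, before any bond has started to change, there is one molecule, the left side of this reaction: `CC[C@:1]12[CH:2]=[CH:6][C@H:8]([CH2:11][CH2:9]1)[C:7](C#N)=[C:3]2C#N>>CC[c:1]1[cH:2][cH:6][cH:8][c:7](C#N)[c:3]1C#N.[CH2:11]=[CH2:9]`. As drawn, from left to right, this step is a retro-Diels-Alder loss of an alkene from a bicyclooctadiene to an arene.

Read from the labels, the reactant has two bridgehead carbons, C1 and C8, joined by three two-carbon bridges. One bridge runs through C2 and C6, which share a double bond and carry one hydrogen each. Another runs through C3 and C7, which also share a double bond and carry one cyano group each; C3 is bonded to C1, and C7 is bonded to C8. The remaining bridge runs through C9 and C11, two methylene carbons joined by a single bond; C9 is bonded to C1, and C11 is bonded to C8. The bridgeheads are substituted differently: C1 carries an ethyl group and has no hydrogen, while C8 carries one hydrogen.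

Two bonds break as drawn, C1-C9 and C8-C11. Each has one end on a bridgehead and the other on a methylene carbon, so the ethyl group stands directly on one end of C1-C9, and a hydrogen stands on the C8 end of C8-C11. Both cyano groups stand next to these bridgeheads, one beside each. With the two bonds gone, C9 and C11 leave as ethene, `[CH2:11]=[CH2:9]`, and C11-C9 rises to a double bond. The six carbons C1, C2, C6, C8, C7 and C3 already form a six-membered ring in the reactant, and they keep that sequence in the arene `CC[c:1]1[cH:2][cH:6][cH:8][c:7](C#N)[c:3]1C#N`. The ring bonds C1-C2, C1-C3, C6-C8 and C8-C7, drawn single in the reactant, gain double-bond character. C2-C6 and C7-C3, drawn double in the reactant, become ring bonds of the arene. Hydrogen stays where it is throughout: C2, C6 and C8 each keep theirs. In the arene the ethyl group remains on C1 and the cyano groups remain on C3 and C7, so the three substituents occupy neighbouring ring carbons, with C3 in the middle.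

Energies are electronic, at B3LYP-D3(BJ)/def2-SVP in the gas phase, counted from the minimum at the reactant end of the path; how far a bond has come means the share made of its change in Wiberg bond order between the path's two ends. 28.3 kcal/mol is the barrier, -3.6 kcal/mol the reaction energy. At the saddle point C1-C9 measures 2.13 Å (bond order 0.45) and C8-C11 measures 2.08 Å (bond order 0.48). The 125 steps of its class, computed alike, have a median of 51% for how far the two breaking bonds have come at the saddle point, and eight of ten lie between 49% and 53%; here it is 51% on the mean: this step lies inside that span. Cut in two at their median reaction energy, -4.9 kcal/mol, these steps part so: the more downhill half has its saddle points at a median of 50%, the other half at 52%: in this class the bonds have come less far at the saddle points of the more downhill steps; this step is of the less downhill half. Its class beside two others computed alike, in the order of their median reaction energies; each gives that median and the median of how far the bonds have come at the saddle points: 372 steps of the kind a retro-Diels-Alder loss of carbon dioxide from the bicyclic adduct of a 2-pyrone and an alkyne: -53.4 kcal/mol, 39%; 101 steps of the kind a ring closure of an N-acyl nitrile imine to a 1,3,4-oxadiazole: -31.7 kcal/mol, 16%; this step's own class, 125 steps: -4.9 kcal/mol, 51%. Eight of ten or more of the steps of this step's class keep within 2 points of its median; allow for as much on a next step of the class; less far the more downhill that next step is. At the more reliable ωB97M-V/def2-TZVP the median reaction energy for the ring closure of an N-acyl nitrile imine to a 1,3,4-oxadiazole would be about -41 kcal/mol in place of -31.7 kcal/mol.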